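`C[Si](C)(C)[C:1]1=[CH:4][CH2:2][C:6](=[O:8])[C@H:3]1C`

Start with the two bonds that have to go, C3-C6 and C2-C6, in this step: `C[Si](C)(C)[C:1]1=[CH:4][CH2:2][C:6](=[O:8])[C@H:3]1C>>C[Si](C)(C)/[C:1](=[CH:3]/C)[CH:4]=[CH2:2].[C-:6]#[O+:8]`. Count the bonds that form: how many do you find? None, because every pair of atoms bonded on the right is already bonded on the left.

Read the left side with me. The reactant is a five-membered ring made of C1, C4, C2, C6 and C3. C6 carries O8 as a carbonyl group, which makes C6 the ketone carbon. C1 carries the trimethylsilyl group, C3 carries a methyl group and one hydrogen, C2 is the ring's methylene, and C4 bears one hydrogen. C1 and C4 share the ring's double bond.

Now the right side. What is left of the ring once C6 has gone? An open chain in which C3, C1, C4 and C2 stay linked in that order, while C6 and O8 leave as carbon monoxide. Do the bookkeeping in that chain: C3-C1 rises to a double bond, C4-C2 rises to a double bond, and C1-C4 drops to a single bond. C6-O8, a double bond in the ketone, is drawn as a triple bond in carbon monoxide, with a formal negative charge on C6 and a formal positive charge on O8.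

The step drawn here, read from left to right, is a cheletropic loss of carbon monoxide from a cyclic ketone to a diene.

Three things stay open, and you can put them to the structures right now. Where on the path does the transition state lie? How high is it? And do C3-C6 and C2-C6 change together or one after the other? Both breaking bonds share C6, so C6 is the atom to watch.

We need two conventions for the walk. Energies are given in electronic energy at B3LYP-D3(BJ)/def2-SVP in the gas phase, unless something else is named, and a barrier is counted from the minimum at the reactant end of the path. For the bonds, charges are IAO charges and bond orders are Wiberg bond orders in the IAO basis.

Fix your eyes on the two distances from C6, to C3 and to C2, and read the energy beside them. In the calculation, 27% into the stretch of the path in which the bonds change, the electronic energy at B3LYP-D3(BJ)/def2-SVP in the gas phase stands at 41.1 kcal/mol above the minimum at the reactant end of the path; C3-C6 is 1.75 Å long (bond order 0.79), C2-C6 is 1.95 Å long (0.69).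

Keep watching the same two distances and go on to the summit of the profile. Where is it? The transition state lies at 54% of the stretch of the path in which the bonds change. What does that position amount to? Judged by how far the bond changes have come, the transition state is central. At that saddle point the calculation gives a barrier in electronic energy above the minimum at the reactant end of the path at B3LYP-D3(BJ)/def2-SVP in the gas phase that comes to 56.1 kcal/mol. Right beside it stands a barrier in electronic energy above the minimum at the reactant end of the path at ωB97M-V/def2-TZVP//B3LYP-D3(BJ)/def2-SVP in the gas phase that comes to 59.2 kcal/mol. Does the profile break into stages? The path has a single stage.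

Now the timing of the two bonds at C6. Take each one and ask where it reaches the midpoint of its change. C3-C6 reaches half of its change at 50% of the stretch of the path in which the bonds change, and C2-C6 reaches half of its change at 44% of that stretch.

Past the summit, look once more at C6 and its two partners, C3 and C2. What still holds the carbon of the carbonyl group to the chain? On the computed path, 73% into the stretch of the path in which the bonds change, the electronic energy at B3LYP-D3(BJ)/def2-SVP in the gas phase stands at 51.4 kcal/mol above the minimum at the reactant end of the path; C3-C6 is 2.28 Å long (bond order 0.20), C2-C6 is 2.44 Å long (0.15). The point at 73% of that stretch is not the path's end: its energy stands 22.7 kcal/mol above the minimum at the product end of the path. The computed step carries a reaction energy in electronic energy between the minima at the two ends of the path at B3LYP-D3(BJ)/def2-SVP in the gas phase that comes to 28.7 kcal/mol.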